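Let us write the step on the board and read it from left to right: `[C:6](C)(C)([O:5][c:3]1[cH:1][c:7](Cl)[c:8]([C@H]2[C@@H]3C[C@@](CC=C3C)(CO2)CO)c[cH:11]1)[CH:9]=[CH2:12]>>[C@@H:1]1([CH2:12][CH:9]=[C:6](C)C)[C:7](Cl)=[C:8]([C@H]2[C@@H]3C[C@@](CO)(CC=C3C)CO2)C=[CH:11][C:3]1=[O:5]`.

The forecaster thought that the benzene ring would be the cost of this step. It reasoned that the barrier of a parent ether would be set by losing that ring while the bond to oxygen stretches. The forecaster argued that the two methyl groups on C6 would stabilise positive, allyl-like character there and weaken the carbon-oxygen bond. It expected them to ease matters around the breaking ether as well. These methyl groups should bring the barrier below that of the parent. The chlorine on C7 should slightly hinder the approach of C12 to C1, and its inductive pull should count for only a modest amount. Those two effects should give some of the saving back. The forecaster judged that this balance would fix its figure for the barrier.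

The forecaster then turned to the geometry. It reasoned that the tertiary centre would stretch C6-O5 at the saddle point beyond its length in the parent. It argued that a looser transition state and the neighbouring chlorine would both delay C12-C1, which would stay long.

Now we set the calculation beside the drawn structures. In kind, the step is the Claisen rearrangement of an allyl aryl ether. In the reactant, O5 joins C3 of the ring to C6, and C6 carries two methyl groups and the vinyl group made of C9 and C12. In the product, C12 is bonded to C1, and O5 is a carbonyl oxygen on C3. Reading across the arrow, C12-C1 forms and C6-O5 breaks, while C9-C6 turns into a double bond and C12-C9 falls to a single bond.

A neural network potential named OrbMol v2 provided geometries and energies. Energies are gas-phase electronic energy, counted from the reactant-side minimum, except where stated.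

Let us compare the two sides. Between them we find a 7.1 kcal/mol reaction energy between the path's two minima. How high is the saddle point? The reactant faces a 32.7 kcal/mol barrier. The blind forecast of 31.0 kcal/mol for the barrier came out 1.7 kcal/mol too low. The barrier rests on a single starting conformer.

We turn to the saddle point itself, and we need a yardstick for the bonds. The Wiberg bond orders were computed with GFN2-xTB. Around the ring the optimised structure shows a C3-C1 bond order of 1.18 at the transition state, a C7-C1 bond order of 1.26 and a C8-C7 bond order of 1.51. The ring also shows a C3-C11 bond order of 1.18. At the oxygen we read an O5-C3 bond order of 1.45. In the three-carbon unit we write down a C9-C6 bond order of 1.40 and a C12-C9 bond order of 1.49. For the two bonds drawn as changing outright, the board gets a C6-O5 bond order of 0.26 and a C12-C1 bond order of 0.33.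

What remains are the distances. The reactant has a C6-O5 length of 1.46 Å at the path's reactant end, and the saddle point has C6-O5 of length 2.13 Å in the transition state. The guess of 2.30 Å for C6-O5 ended up 0.17 Å too long. On the new bond, the product has C12-C1 at 1.57 Å in the path's last minimum. The saddle point shows a C12-C1 length of 2.17 Å at the saddle. The guess of 2.40 Å for C12-C1 came out 0.23 Å too long. The potential imitates ωB97M-V/def2-TZVPD. To match DFT on similar steps, the energy of the saddle point was lowered by three tenths of a kcal/mol.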